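Look at `CC[CH2:5][C:3](=O)[CH:9]=[N+:4]=[N-:1]>>CC[CH2:5][CH:9]=[C:3]=O.[N:4]#[N:1]`: you have to form C5-C9, and you have to break C5-C3 and C9-N4. The step drawn here, read from left to right, is a Wolff rearrangement. What stands on the left? You have a single molecule, a diazo ketone, built on an open chain of five carbon atoms, and you will find no ring anywhere in it. Now take the reacting atoms one by one. C3 is the carbonyl carbon: it bears the oxygen through a double bond and has single bonds to C5 and C9. C5 is a methylene carbon, with two hydrogens and an ethyl group besides its bond to C3. C9 carries one hydrogen and holds the diazo group through C9-N4, drawn as a double bond. And the charges? N4 bears a formal positive charge, the end nitrogen N1 bears a formal negative one, and the molecule as a whole is neutral. Does any hydrogen change place? No: the two on C5 and the one on C9 stay where they are. What stands on the right, then? You have two molecules, `CC[CH2:5][CH:9]=[C:3]=O` and `[N:4]#[N:1]`. The second is dinitrogen: N4-N1 rises to a triple bond, and neither nitrogen carries a formal charge. The first is a ketene: C5, with its ethyl group, now stands on C9, C3-C9 rises to a double bond, and C3 has two neighbours, the oxygen and C9, each joined to it by a double bond. Counted from the reactant at its lowest located minimum: electronic energies, gas phase, geometries from B3LYP-D3(BJ)/def2-SVP throughout. This step's barrier is 44.1 kcal/mol at B3LYP/def2-SVP and 44.1 kcal/mol at B3LYP-D3(BJ)/def2-SVP: it moves by 0.0 kcal/mol. Of its class 101 steps are computed alike: for them that move has a median of 0.0 kcal/mol, and eight of ten lie between -0.7 kcal/mol and +0.8 kcal/mol: this step lies inside that span. Between B3LYP/def2-SVP and B3LYP-D3(BJ)/def2-SVP the class's median move is small, 0.0 kcal/mol: on a next step of this class computed alike it is the allowance that counts: 0.8 kcal/mol around the barrier at B3LYP/def2-SVP with the median added, as in eight of ten or more of these steps. On this step itself 44.1 kcal/mol with the median added gives 44.1 kcal/mol, 0.0 kcal/mol from the 44.1 kcal/mol at B3LYP-D3(BJ)/def2-SVP: within that allowance; with nothing added the two barriers lie 0.0 kcal/mol apart; this step is itself among the 101 steps counted. B3LYP-D3(BJ)/def2-SVP puts this step's barrier too high: on the same geometries ωB97M-V/def2-TZVP gives 33.8 kcal/mol.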